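Two molecules go in, and the reaction as drawn is `COC(=O)[N-:3][N+:4](C)=[CH2:5].C[CH:7]=[CH2:9]>>COC(=O)[N:3]1[N:4](C)[CH2:5][C@@H:7](C)[CH2:9]1`. As drawn, from left to right, this step is a 1,3-dipolar cycloaddition of an azomethine imine to an alkene.

In the first molecule two nitrogens sit side by side, and each carries a formal charge. N3 is the negative one, and it bears a methoxycarbonyl group, joined through the carbonyl carbon. N4 is the positive one: it bears a methyl group and is double-bonded to C5, a methylene end with two hydrogens and no substituent. The reacting atoms of this molecule therefore form a chain of three, N3, N4 and C5, with the group-bearing nitrogen at one end and the bare carbon at the other.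

The second molecule is propene. C7 and C9 are the two carbons of its double bond. C7 bears a methyl group and one hydrogen, while C9 is a terminal methylene with two hydrogens.

The labels show how the two molecules are joined. The methyl-bearing C7 meets the methylene C5, and the terminal C9 meets the negative nitrogen N3. Two bonds form: C5-C7 and N3-C9. C5-N4 drops to a single bond, and C7-C9 drops to a single bond.

The product holds a new five-membered ring, closed by those two new bonds. The formal charges are gone, with N3 and N4 both neutral, and C7, bearing its methyl group, is a stereocentre drawn with one configuration.

The geometries come from B3LYP-D3(BJ)/def2-SVP; the barriers, electronic energies in the gas phase, count from the separated molecules. Between B3LYP/def2-SVP and B3LYP-D3(BJ)/def2-SVP this step's barrier moves by -7.5 kcal/mol: from 10.1 kcal/mol to 2.6 kcal/mol. Among the 95 steps of its class computed alike the median move is -9.6 kcal/mol; between -10.3 kcal/mol and -8.2 kcal/mol lie eight of ten: this step lies over the upper end of that span. In eight of ten or more of these steps the class's median, added to the barrier at B3LYP/def2-SVP, gave the barrier at B3LYP-D3(BJ)/def2-SVP to within 1.4 kcal/mol: on a next step of the class computed alike allow for that much. This step's own sum, 0.5 kcal/mol, misses its barrier at B3LYP-D3(BJ)/def2-SVP by 2.1 kcal/mol: more than the allowance; with nothing added the two barriers lie 7.5 kcal/mol apart; this step is one of the 95 steps counted.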